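`O=[N+]([O-])c1ccc([C@@H:4]([CH:5]=[CH2:9])[S:6][C:7]#[N:1])cc1`

Look at C4 in this reaction: `O=[N+]([O-])c1ccc([C@@H:4]([CH:5]=[CH2:9])[S:6][C:7]#[N:1])cc1>>O=[N+]([O-])c1ccc(/[CH:4]=[CH:5]/[CH2:9][N:1]=[C:7]=[S:6])cc1`. What sits on C4 on the left? A nitrophenyl ring, one hydrogen, S6 and the vinyl group made of C5 and C9. And on S6? The cyano group, with C7 triple-bonded to N1. Follow the chain N1, C7, S6, C4, C5, C9 and you count six atoms. Now read the right side. N1-C9 is a new bond and S6-C4 is lost. C4-C5 rises to a double bond and C5-C9 drops to a single bond. C7-S6 rises to a double bond and N1-C7 drops from a triple to a double bond. The ring and its nitro group are drawn unchanged.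

The step drawn here, read from left to right, is a [3,3]-sigmatropic rearrangement of an allylic cyanate or thiocyanate to an isocyanate or isothiocyanate.

Where do the energies come from? The saddle point between the two sides, where the reacting atoms form a ring of six atoms, and the minima on both sides were optimised at B3LYP-D3(BJ)/def2-SVP. Every other level you meet today is a single point on those geometries. That leaves two open questions. How high is the barrier at each level? And what is the reaction energy at each?

The setting, unless another is named: electronic energy, B3LYP-D3(BJ)/def2-SVP, the gas phase; a barrier is measured from the reactant at its lowest located minimum. Start with the geometry's own level. What does it give? The calculation arrives at a barrier in electronic energy above the reactant at its lowest located minimum at B3LYP-D3(BJ)/def2-SVP in the gas phase that comes to 12.3 kcal/mol. Between the two ends of the step lies a reaction energy of -18.2 kcal/mol in electronic energy between the reactant and the product, each at its lowest located minimum at B3LYP-D3(BJ)/def2-SVP in the gas phase.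

Now keep the basis set and change the functional. What do you get? The single points give a barrier in electronic energy above the reactant at its lowest located minimum at ωB97X-D/def2-SVP//B3LYP-D3(BJ)/def2-SVP in the gas phase that comes to 20.5 kcal/mol. The two ends of the step then show a reaction energy of -17.9 kcal/mol in electronic energy between the reactant and the product, each at its lowest located minimum at ωB97X-D/def2-SVP//B3LYP-D3(BJ)/def2-SVP in the gas phase. How does that barrier sit against your starting point? Going from B3LYP-D3(BJ)/def2-SVP to ωB97X-D/def2-SVP//B3LYP-D3(BJ)/def2-SVP, in electronic energy in the gas phase, raises the barrier, counted from the reactant at its lowest located minimum, by 8.2 kcal/mol.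

One change remains: keep that functional and change the basis set. What now? Here the single points deliver a barrier in electronic energy above the reactant at its lowest located minimum at ωB97X-D/def2-TZVP//B3LYP-D3(BJ)/def2-SVP in the gas phase that comes to 21.4 kcal/mol. For the two ends of the step you have a reaction energy of -12.7 kcal/mol in electronic energy between the reactant and the product, each at its lowest located minimum at ωB97X-D/def2-TZVP//B3LYP-D3(BJ)/def2-SVP in the gas phase. And against the geometry's own level? Going from B3LYP-D3(BJ)/def2-SVP to ωB97X-D/def2-TZVP//B3LYP-D3(BJ)/def2-SVP, in electronic energy in the gas phase, raises the barrier, counted from the reactant at its lowest located minimum, by 9.1 kcal/mol.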